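`c1ccc([N+:7](=[CH2:4])[O-:8])cc1.O=C[CH:9]=[CH2:6]>>O=C[C@@H:9]1[CH2:4][N:7](c2ccccc2)[O:8][CH2:6]1`

`c1ccc([N+:7](=[CH2:4])[O-:8])cc1.CO[CH:9]=[CH2:6]>>CO[C@@H:9]1[CH2:4][N:7](c2ccccc2)[O:8][CH2:6]1`

Each of the two reactions drawn here, read from left to right, is a 1,3-dipolar cycloaddition of a nitrone to an alkene.

One group separates the two members: the substituent on C9 of the alkene, a formyl group in the formyl member and a methoxy group in the methoxy member. Everything else in the drawings is shared. The dipole is the nitrone, with a carbon-nitrogen double bond C4-N7, a methylene end at C4, a phenyl group on the positively charged nitrogen N7, and the negatively charged oxygen O8 on that same nitrogen. The partner in the formyl member is acrolein, and in the methoxy member methyl vinyl ether; each carries a double bond C9-C6 with a methylene end at C6. Two bonds form in both reactions: C4-C9 joins the nitrone carbon to the substituted alkene carbon, and O8-C6 joins the nitrone oxygen to the methylene end. C4-N7 drops to a single bond, and C9-C6 drops to a single bond. The changed group sits directly on C9, an atom that gains a bond. Each product is a neutral isoxazolidine, a saturated five-membered ring of the atoms N7, C4, C9, C6 and O8, with the phenyl group on N7. The formyl member's product bears the formyl group on C9, and the methoxy member's product bears the methoxy group there.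

The energies at both levels rest on the geometries optimised at B3LYP-D3(BJ)/def2-SVP; every barrier below is an electronic energy in the gas phase; for either member a barrier is the height above the separated molecules; which barrier is the lower is said only for gaps over 1.0 kcal/mol. At M06-2X/def2-TZVP the calculation gives 5.4 kcal/mol for the formyl member and 16.2 kcal/mol for the methoxy member: the two lie 10.8 kcal/mol apart, and the formyl member has the lower barrier. The barriers at ωB97M-V/def2-TZVP are 5.4 kcal/mol for the formyl member and 15.9 kcal/mol for the methoxy member: the two lie 10.5 kcal/mol apart, and the formyl member has the lower barrier. The formyl member's barrier moves by 0.0 kcal/mol from M06-2X/def2-TZVP to ωB97M-V/def2-TZVP, the methoxy member's by -0.3 kcal/mol; the methoxy member's barrier less the formyl member's makes a gap of +10.8 kcal/mol before the change and of +10.5 kcal/mol after, a move of 0.3 kcal/mol. Across 268 counted pairs of 330 reactions in this class, a gap moves by 0.2 kcal/mol in the median where a barrier moves by 0.7 kcal/mol (sizes alone), and by 0.5 kcal/mol or less in eight pairs of ten; where the gap is called at M06-2X/def2-TZVP, in 170 pairs, the order holds at ωB97M-V/def2-TZVP in 159, turns in none and is too close to call in 11; this pair is among those counted. For a further pair of this class, the gap at ωB97M-V/def2-TZVP is estimated as the gap at M06-2X/def2-TZVP, plus or minus 0.5 kcal/mol in eight cases of ten; the barriers themselves move at least twice as far: 0.7 kcal/mol in the median against 0.2 kcal/mol; what is counted is how the change of level carries through a pair, not the error of either level. The gap of this pair moves by 0.3 kcal/mol, which lies within the 0.5 kcal/mol of eight in ten; the pair's order holds: the formyl member has the lower barrier at M06-2X/def2-TZVP and at ωB97M-V/def2-TZVP.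

How often such an estimate holds was counted on some computed cases of the class; for further cases it may hold less often.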